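The question is this: for the step drawn here, what does the barrier come to at each of three levels of theory, all used on one set of structures?

The ring of atoms in which the bonds change belongs to this reaction, `COc1cccc([C:8]([S:4][CH2:5][CH:9]=[CH2:1])=[CH2:6])c1>>COc1cccc([C:8](=[S:4])[CH2:6][CH2:1][CH:9]=[CH2:5])c1`, and at the saddle point it has six members, S4, C5, C9, C1, C6 and C8, in a chair. The drawn reactant shows how they are linked. S4 is bonded to C5 and to C8. C5 is bonded to C9, which carries a double bond to the terminal C1. C8 carries a double bond to C6, and also the aryl ring with its methoxy group. Reading across to the product, C6-C1 forms and S4-C5 breaks. C8-S4 rises to a double bond, and C5-C9 rises to a double bond. C6-C8 drops to a single bond, and C9-C1 drops to a single bond. As drawn, from left to right, this step is a Claisen-type [3,3]-sigmatropic rearrangement of an allyl vinyl or allyl aryl ether, sulfide or amine.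

The saddle point and the minima on both sides were optimised at B3LYP-D3(BJ)/def2-SVP, and B3LYP-D3(BJ)/def2-TZVP and ωB97M-V/def2-TZVP are single points on those structures. What does going from the geometry's own level to each of the other two do to the barrier, and in which direction? What height does each level then give?

For all that comes next, unless something else is named, barriers are counted from the reactant at its lowest located minimum and given in electronic energy, in the gas phase, at B3LYP-D3(BJ)/def2-SVP. Taking the basis set alone, going from B3LYP-D3(BJ)/def2-SVP to B3LYP-D3(BJ)/def2-TZVP//B3LYP-D3(BJ)/def2-SVP, in electronic energy in the gas phase, raises the barrier, counted from the reactant at its lowest located minimum, by 1.9 kcal/mol. The next level brings another functional on that same basis set, and in the calculation going from B3LYP-D3(BJ)/def2-SVP to ωB97M-V/def2-TZVP//B3LYP-D3(BJ)/def2-SVP, in electronic energy in the gas phase, raises the barrier, counted from the reactant at its lowest located minimum, by 6.7 kcal/mol.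

Now for the barriers themselves, taken in the same order of levels: one set of structures, the saddle point and the minima on both sides as optimised at B3LYP-D3(BJ)/def2-SVP, gives a barrier in electronic energy above the reactant at its lowest located minimum in the gas phase of 19.3 kcal/mol at B3LYP-D3(BJ)/def2-SVP, 21.2 kcal/mol at B3LYP-D3(BJ)/def2-TZVP and 26.0 kcal/mol at ωB97M-V/def2-TZVP.

There remain the reaction energies, for the step from `C=CCSC(=C)c1cccc(OC)c1` to `C=CCCC(=S)c1cccc(OC)c1`. The geometry's own level arrives at a reaction energy of -5.7 kcal/mol at B3LYP-D3(BJ)/def2-SVP in the gas phase, in electronic energy, between the reactant and the product, each at its lowest located minimum. Next in the row comes a reaction energy of -2.9 kcal/mol at B3LYP-D3(BJ)/def2-TZVP//B3LYP-D3(BJ)/def2-SVP in the gas phase, in electronic energy, between the reactant and the product, each at its lowest located minimum. The row closes with a reaction energy of -2.4 kcal/mol at ωB97M-V/def2-TZVP//B3LYP-D3(BJ)/def2-SVP in the gas phase, in electronic energy, between the reactant and the product, each at its lowest located minimum.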